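The drawn reaction is `c1cccc(/[CH:5]=[CH:7]/C(=O)N2CCCCC2)c1.[CH:6]1=[CH:1]C[CH:4]=[CH:9]1.FC(F)(c1cc(cc(c1)C(F)(F)F)NC(Nc1cc(cc(C(F)(F)F)c1)C(F)(F)F)=S)F>>[C@@H:5]1([C@@H:7]([C@@H:1]2C[C@H:4]1[CH:9]=[CH:6]2)C(N1CCCCC1)=O)c1ccccc1.c1c(cc(C(F)(F)F)cc1NC(Nc1cc(cc(C(F)(F)F)c1)C(F)(F)F)=S)C(F)(F)F`. In the substrate C7 carries the amide carbonyl, C5 carries the phenyl group, and C7-C5 is drawn double. In the cyclopentadiene C4-C9 and C6-C1 are drawn double, while C9-C6 is drawn single. The diaryl thiourea appears unchanged on both sides of the arrow. In the product C5-C4 and C7-C1 are new bonds, C7-C5, C4-C9 and C6-C1 are single, and C9-C6 is double.

In kind, the step is a Diels-Alder reaction of an unsaturated carbonyl compound with a thiourea beside it.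

The forecaster had the drawings, the changing bonds, the method and what was asked, and no number. The forecaster judged the substrate a poor dienophile. It reasoned that lone-pair donation from the amide nitrogen into the carbonyl would compete with conjugation to the alkene. The forecaster expected the phenyl group on C5 to add hindrance and to give up some conjugation as C5 pyramidalized. The forecaster pictured the diaryl thiourea holding the amide carbonyl oxygen, and it thought this would raise the electrophilicity of the alkene only moderately. The forecaster assumed that attraction among the partners in the reactant would remain at the transition state and would count for little. The forecaster thought the amide and the substituent on C5 should raise the barrier considerably, and it expected the thiourea to recover part of that.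

The forecaster reasoned that polarization by the carbonyl would make C5 the electrophilic end. It expected C5-C4 to form ahead of C7-C1, with negative charge building on C7 and spreading toward the carbonyl. The forecaster thought the phenyl group would oppose this somewhat, so the asynchrony should stay moderate.

Now the calculation. A neural network potential named OrbMol v2 provided both energies and geometries. The potential stands in for ωB97M-V/def2-TZVPD. A small network taught on like steps at the potential's target DFT level corrected geometries and energies alike. The measure is gas-phase electronic energy, from the starting minimum; in that minimum the molecules lie together as a single complex.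

For the step as a whole, the calculation arrives at a 21.3 kcal/mol barrier. The blind forecast of 19.0 kcal/mol for the barrier lay 2.3 kcal/mol too low. The energy balance of the step is an energy of reaction of -19.6 kcal/mol from one end of the path to the other, with the products together as one complex. The barrier counts from one arrangement and conformer of the partners, and a lower one may exist.

The two new bonds appear with C5-C4 measuring 1.56 Å in the path's last minimum and C7-C1 measuring 1.58 Å at the product end. The Wiberg bond orders were taken from GFN2-xTB. The two forming bonds show C5-C4 with a bond order of 0.34 in the transition structure and C7-C1 with a bond order of 0.28. The alkene of the substrate has C7-C5 with a bond order of 1.43. Among the carbons of the cyclopentadiene the values are C4-C9 with a bond order of 1.44, C9-C6 with a bond order of 1.40 and C6-C1 with a bond order of 1.48.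

The computed structure shows C5-C4 at 2.14 Å at the saddle point. The guess of 2.12 Å for C5-C4 came out 0.02 Å too short. The other forming bond appears as C7-C1 measuring 2.28 Å in the transition state. The guess of 2.40 Å for C7-C1 lay 0.12 Å too long. Not drawn is a hydrogen bond at all three points, from a hydrogen on nitrogen of the diaryl thiourea to a carbonyl oxygen. The drawing leaves out a hydrogen bond from another hydrogen on nitrogen of the diaryl thiourea to a carbonyl oxygen, present at all three points. The carbonyl group on the alkene lies away from the diene (exo), and the other approach is not told here.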